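Which bonds have to be made and changed in `C[C-:9]([CH:1]=[CH2:8])[N+:5]#[C:2]C(F)F>>C[C:9]1=[CH:1][CH2:8][C:2](C(F)F)=[N:5]1`? C2-C8 forms, C9-C1 rises to a double bond, C2-N5 drops from a triple to a double bond, and C1-C8 drops to a single bond. Look at the two ends of the new bond: C8 is the methylene end of the vinyl group, and C2 carries the difluoromethyl group. You can also see that the open chain closes up, and the product contains a five-membered ring. As drawn, from left to right, this step is a 1,5-electrocyclisation of a C-vinyl nitrile ylide.

So how high is the barrier of this step? And when you quote it, which number do you mean, given that one saddle point can carry several? Let us fix the convention before anything else: the level is ωB97M-V/def2-TZVP//B3LYP-D3(BJ)/def2-SVP in the gas phase, the energies are given in electronic energy and a barrier is counted from the reactant at its lowest located minimum, unless something else is named. On that footing the step has a barrier of 10.7 kcal/mol at ωB97M-V/def2-TZVP//B3LYP-D3(BJ)/def2-SVP in the gas phase, in electronic energy, above the reactant at its lowest located minimum.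

Now walk along the kinds of energy. What happens with zero-point energy? You arrive at a barrier of 10.0 kcal/mol at ωB97M-V/def2-TZVP//B3LYP-D3(BJ)/def2-SVP in the gas phase, in electronic energy with zero-point energy, above the reactant at its lowest located minimum. The barrier, counted from the reactant at its lowest located minimum, moves by 0.7 kcal/mol when electronic energy with zero-point energy takes the place of electronic energy at B3LYP-D3(BJ)/def2-SVP in the gas phase: the two values count as about the same.

Next comes enthalpy, where the step stands at a barrier of 9.4 kcal/mol at ωB97M-V/def2-TZVP//B3LYP-D3(BJ)/def2-SVP in the gas phase, in enthalpy, above the reactant at its lowest located minimum. The barrier, counted from the reactant at its lowest located minimum, falls by 1.3 kcal/mol when enthalpy takes the place of electronic energy at B3LYP-D3(BJ)/def2-SVP in the gas phase.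

And free energy? The harmonic treatment brings a barrier of 10.9 kcal/mol at ωB97M-V/def2-TZVP//B3LYP-D3(BJ)/def2-SVP in the gas phase, in free energy (harmonic, 1 atm), above the reactant at its lowest located minimum. The barrier, counted from the reactant at its lowest located minimum, moves by 0.2 kcal/mol when free energy (harmonic, 1 atm) takes the place of electronic energy at B3LYP-D3(BJ)/def2-SVP in the gas phase: the two values count as about the same.

What do you do with the soft vibrations? In the treatment of low modes after Grimme, each vibration's entropy lies between that of a harmonic oscillator and that of a free rotor, the softer the vibration the closer to the rotor, while zero-point energy and enthalpy stay harmonic. With that treatment you find a barrier of 10.6 kcal/mol at ωB97M-V/def2-TZVP//B3LYP-D3(BJ)/def2-SVP in the gas phase, in free energy (low modes after Grimme, 1 atm), above the reactant at its lowest located minimum. The barrier, counted from the reactant at its lowest located minimum, moves by 0.1 kcal/mol when free energy (low modes after Grimme, 1 atm) takes the place of electronic energy at B3LYP-D3(BJ)/def2-SVP in the gas phase: the two values count as about the same.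

The standard state is the last thing to change in this line. Harmonically, the step then has a barrier of 10.9 kcal/mol at ωB97M-V/def2-TZVP//B3LYP-D3(BJ)/def2-SVP in the gas phase, in free energy (harmonic, 1 M), above the reactant at its lowest located minimum. The barrier, counted from the reactant at its lowest located minimum, moves by 0.2 kcal/mol when free energy (harmonic, 1 M) takes the place of electronic energy at B3LYP-D3(BJ)/def2-SVP in the gas phase: the two values count as about the same. With the low modes treated as above, you read a barrier of 10.6 kcal/mol at ωB97M-V/def2-TZVP//B3LYP-D3(BJ)/def2-SVP in the gas phase, in free energy (low modes after Grimme, 1 M), above the reactant at its lowest located minimum. The barrier, counted from the reactant at its lowest located minimum, moves by 0.1 kcal/mol when free energy (low modes after Grimme, 1 M) takes the place of electronic energy at B3LYP-D3(BJ)/def2-SVP in the gas phase: the two values count as about the same.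

Now keep the geometries and change the level. What does each one give? One set of structures, the saddle point and the minima on both sides as optimised at B3LYP-D3(BJ)/def2-SVP, gives a barrier in electronic energy above the reactant at its lowest located minimum in the gas phase of 12.3 kcal/mol at B3LYP-D3(BJ)/def2-SVP, 12.7 kcal/mol at B3LYP-D3(BJ)/def2-TZVP, 11.7 kcal/mol at PBE0-D3(BJ)/def2-SVP, 12.6 kcal/mol at ωB97X-D/def2-TZVP and 10.7 kcal/mol at ωB97M-V/def2-TZVP.

Measure the others against the level of the geometries, one at a time. Take the same functional with the second basis set: with B3LYP-D3(BJ)/def2-SVP as the reference, B3LYP-D3(BJ)/def2-TZVP//B3LYP-D3(BJ)/def2-SVP moves the barrier, counted from the reactant at its lowest located minimum, by no more than 0.4 kcal/mol, in electronic energy in the gas phase: the two values count as about the same. Then, for the next functional, with B3LYP-D3(BJ)/def2-SVP as the reference, PBE0-D3(BJ)/def2-SVP//B3LYP-D3(BJ)/def2-SVP moves the barrier, counted from the reactant at its lowest located minimum, by no more than 0.6 kcal/mol, in electronic energy in the gas phase: the two values count as about the same. And for the remaining one, with B3LYP-D3(BJ)/def2-SVP as the reference, ωB97X-D/def2-TZVP//B3LYP-D3(BJ)/def2-SVP moves the barrier, counted from the reactant at its lowest located minimum, by no more than 0.3 kcal/mol, in electronic energy in the gas phase: the two values count as about the same.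

Where does the step lead, once the ring has closed? The ring closure has a reaction energy of -53.5 kcal/mol at ωB97M-V/def2-TZVP//B3LYP-D3(BJ)/def2-SVP in the gas phase, in electronic energy, between the minima at the two ends of the path. The step shows a reaction energy of -46.1 kcal/mol at B3LYP-D3(BJ)/def2-SVP in the gas phase, in electronic energy, between the minima at the two ends of the path.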